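`C[Si-:4](C)[S@@H+:7]CC1CCC1`

The bonds at stake are S7-H7, which breaks, and Si4-H7, which forms, in `C[Si-:4](C)[S@@H+:7]CC1CCC1>>C[SiH:4](C)[S:7]CC1CCC1`. As drawn, from left to right, this step is a shift of a hydrogen from sulfur to silicon in the Lewis adduct of a silylene with a single thiol molecule, the second half of the insertion into the S-H bond, computed in the gas phase.

On the left, Si4 carries two methyl groups and a formal negative charge. S7 carries H7, a formal positive charge and a methylene group that leads to a four-membered carbon ring. On the right, both formal charges are gone and the former H7 is bonded to Si4. Si4 and S7 are joined on both sides of the arrow, and H7 has to pass between these two neighbours.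

The saddle point and the minima on both sides were optimised at B3LYP-D3(BJ)/def2-SVP, and every other level here is a single point on those geometries. Two questions are open: how high is the barrier at the level of the optimisation, and what does each other level give for the same saddle point? Unless something else is named, barriers are counted from the reactant at its lowest located minimum and given in electronic energy, in the gas phase, at B3LYP-D3(BJ)/def2-SVP.

How high is the saddle point for the passage of H7 at the level of the optimisation? The optimised structures give a barrier of 11.0 kcal/mol in electronic energy above the reactant at its lowest located minimum at B3LYP-D3(BJ)/def2-SVP in the gas phase. And the step as a whole? Between its two ends stands a reaction energy of -51.6 kcal/mol in electronic energy between the reactant and the product, each at its lowest located minimum at B3LYP-D3(BJ)/def2-SVP in the gas phase.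

Now keep the functional of the optimisation and change the basis set: what is the barrier then? On those geometries the calculation yields a barrier of 11.5 kcal/mol in electronic energy above the reactant at its lowest located minimum at B3LYP-D3(BJ)/def2-TZVP//B3LYP-D3(BJ)/def2-SVP in the gas phase. The two ends of the step are separated by a reaction energy of -52.3 kcal/mol in electronic energy between the reactant and the product, each at its lowest located minimum at B3LYP-D3(BJ)/def2-TZVP//B3LYP-D3(BJ)/def2-SVP in the gas phase. With B3LYP-D3(BJ)/def2-SVP as the reference, B3LYP-D3(BJ)/def2-TZVP//B3LYP-D3(BJ)/def2-SVP moves the barrier, counted from the reactant at its lowest located minimum, by no more than 0.5 kcal/mol, in electronic energy in the gas phase: the two values count as about the same.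

Next, change the functional and keep the basis set of the optimisation: what stands at the saddle point now? The answer is a barrier of 12.3 kcal/mol in electronic energy above the reactant at its lowest located minimum at ωB97X-D/def2-SVP//B3LYP-D3(BJ)/def2-SVP in the gas phase. For the whole step there is a reaction energy of -55.2 kcal/mol in electronic energy between the reactant and the product, each at its lowest located minimum at ωB97X-D/def2-SVP//B3LYP-D3(BJ)/def2-SVP in the gas phase. With B3LYP-D3(BJ)/def2-SVP as the reference, ωB97X-D/def2-SVP//B3LYP-D3(BJ)/def2-SVP gives a barrier, counted from the reactant at its lowest located minimum, that is 1.3 kcal/mol higher, in electronic energy in the gas phase.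

What does the same functional give with another basis set? On the same geometries the answer comes to a barrier of 12.8 kcal/mol in electronic energy above the reactant at its lowest located minimum at ωB97X-D/6-311+G(d,p)//B3LYP-D3(BJ)/def2-SVP in the gas phase. Its value for the whole step is a reaction energy of -54.5 kcal/mol in electronic energy between the reactant and the product, each at its lowest located minimum at ωB97X-D/6-311+G(d,p)//B3LYP-D3(BJ)/def2-SVP in the gas phase. With B3LYP-D3(BJ)/def2-SVP as the reference, ωB97X-D/6-311+G(d,p)//B3LYP-D3(BJ)/def2-SVP gives a barrier, counted from the reactant at its lowest located minimum, that is 1.8 kcal/mol higher, in electronic energy in the gas phase.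

One functional remains, paired with the basis set of B3LYP-D3(BJ)/def2-TZVP: what does it say of this saddle point? On those geometries the answer is a barrier of 14.2 kcal/mol in electronic energy above the reactant at its lowest located minimum at ωB97M-V/def2-TZVP//B3LYP-D3(BJ)/def2-SVP in the gas phase. The step as a whole stands at a reaction energy of -53.8 kcal/mol in electronic energy between the reactant and the product, each at its lowest located minimum at ωB97M-V/def2-TZVP//B3LYP-D3(BJ)/def2-SVP in the gas phase. With B3LYP-D3(BJ)/def2-SVP as the reference, ωB97M-V/def2-TZVP//B3LYP-D3(BJ)/def2-SVP gives a barrier, counted from the reactant at its lowest located minimum, that is 3.2 kcal/mol higher, in electronic energy in the gas phase.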